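`C=C[N:6]=[N+:2]=[N-:9].Fc1cccc([C:3]#[CH:7])c1>>C=C[n:6]1[n:2][n:9][c:3](-c2cccc(F)c2)[cH:7]1`

`C=C[N:6]=[N+:2]=[N-:9].c1coc([C:3]#[CH:7])n1>>C=C[n:6]1[n:2][n:9][c:3](-c2ncco2)[cH:7]1`

Each of the two reactions drawn here, read from left to right, is a 1,3-dipolar cycloaddition of an azide to an alkyne.

The single change between the two structures is the group on C3 of the alkyne. In the 3-fluorophenyl member this group is a benzene ring with fluorine at a meta position to the alkyne; in the oxazol-2-yl member it is a five-membered oxazole ring, attached through its carbon between oxygen and nitrogen. All other parts of the two reactions are the same. The azide in both is vinyl azide, a chain of three nitrogens, N6, N2 and N9, with the vinyl group on N6. The alkyne in both is terminal: C7 bears a hydrogen and C3 bears the varied group. Two bonds form in each reaction, N6-C7 and N9-C3, and no bond is drawn as breaking. C7-C3, a triple bond in the alkyne, stands in the product as a bond of the new ring. The varied group therefore sits directly on a reacting carbon, C3, the alkyne end of the new N9-C3 bond. Each product is a triazole whose ring runs N6, N2, N9, C3, C7, with the vinyl group on N6, the varied group on C3 and the hydrogen on C7.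

The two barriers have one kind of zero: the separated molecules; no lower barrier is named where the two lie within 1.0 kcal/mol; the numbers compared are electronic energies at B3LYP-D3(BJ)/def2-SVP; the geometries come from the gas phase for both media.

The barriers in the gas phase are 15.2 kcal/mol for the 3-fluorophenyl member and 14.4 kcal/mol for the oxazol-2-yl member; at 0.8 kcal/mol apart the two are too close to call.

In a conductor-like polarizable continuum model of toluene the calculation gives 16.1 kcal/mol for the 3-fluorophenyl member and 14.8 kcal/mol for the oxazol-2-yl member; the gap is 1.3 kcal/mol, and the lower barrier is the oxazol-2-yl member's.

Between the gas phase and the conductor-like model of toluene the two barriers move by +0.9 kcal/mol (the 3-fluorophenyl member) and +0.4 kcal/mol (the oxazol-2-yl member): the gap (the oxazol-2-yl member's barrier less the 3-fluorophenyl member's) goes from -0.8 kcal/mol to -1.3 kcal/mol and so moves by 0.5 kcal/mol.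

Across 420 counted pairs of 327 reactions in this class, the median size of a barrier's move is 1.2 kcal/mol, that of a gap's move 0.2 kcal/mol; 0.5 kcal/mol or less holds for eight of ten gaps; the order that is called in the gas phase, in 226 pairs, stands in the conductor-like model of toluene in 201, is turned round in none and is too close to call in 25; this pair is one of those counted.

Should a further pair of this class come up, the estimate of the gap in the conductor-like model of toluene is the gap in the gas phase, to within 0.5 kcal/mol in eight cases of ten; a single barrier is another matter: its median move, 1.2 kcal/mol, is at least twice the gap's, 0.2 kcal/mol; none of these numbers says how accurate the continuum model is.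

Worked on this pair: a move of 0.5 kcal/mol, within the 0.5 kcal/mol that eight of ten keep; the order of the two is too close to call in the gas phase and called in the conductor-like model of toluene, with the oxazol-2-yl member the lower.

How often such an estimate holds was counted on some computed cases of the class; for further cases it may hold less often.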